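Which two ring closures are open to `C#[N+][NH-]` and `C=CC(=O)OC`, how high is the barrier of each, and how do their transition states compare?

Start with the drawn structures. In `[CH:2]#[N+:1][NH-:9]` the chain of heavy atoms runs C2, N1, N9. C2 is a terminal carbon with one hydrogen and a triple bond to N1, N1 bears a formal positive charge, and N9 bears one hydrogen and a formal negative charge. The two ends of this chain, C2 and N9, are the atoms that take up new bonds. In `COC(=O)[CH:7]=[CH2:4]` the double bond joins C7 and C4. C7 carries one hydrogen and the ester group, and C4 is a methylene end with two hydrogens. Of the four atoms that take up new bonds, C7 alone carries a group other than hydrogen.

Each end of the chain must bond to one end of the double bond, and there are two ways to pair them. On the substituted carbon at carbon path, C2-C7 forms and N9-C4 forms, and the reaction reads `[CH:2]#[N+:1][NH-:9].COC(=O)[CH:7]=[CH2:4]>>COC(=O)[C@H:7]1[CH:2]=[N:1][NH:9][CH2:4]1`. On the substituted carbon at nitrogen path, C2-C4 forms and N9-C7 forms, and the reaction reads `[CH:2]#[N+:1][NH-:9].COC(=O)[CH:7]=[CH2:4]>>COC(=O)[C@@H:7]1[NH:9][N:1]=[CH:2][CH2:4]1`. On either path two bonds form, C2-N1 drops from a triple to a double bond, and C7-C4 drops to a single bond. The products are `COC(=O)[C@H:7]1[CH:2]=[N:1][NH:9][CH2:4]1` and `COC(=O)[C@H:7]1[CH2:4][CH:2]=[N:1][NH:9]1`, each with a five-membered ring that holds N1 and N9 side by side.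

The forecaster reasoned that C2 would hold the larger share of the highest occupied orbital of the chain. The forecaster reasoned that the ester group on C7 would push the largest coefficient of the lowest unoccupied orbital onto C4. That should make C4 the more electrophilic carbon. The forecaster judged that the best overlap and charge transfer would come from C2 bonding to C4 with N9 closing onto C7. It reasoned that the rival pairing would force C2 onto a carbon with its electrophilicity diminished by conjugation with the ester. The forecaster expected that the substituted carbon at nitrogen path would have the lower barrier.

Energies are given in electronic energy at ωB97M-V/def2-TZVP//B3LYP-D3(BJ)/def2-SVP in the gas phase, unless something else is named, and a barrier is counted from the separated molecules. Concerning the two barriers, the blind forecast that the substituted carbon at nitrogen path would have the lower barrier does not hold: the barrier in electronic energy above the separated molecules at ωB97M-V/def2-TZVP//B3LYP-D3(BJ)/def2-SVP in the gas phase on the substituted carbon at nitrogen path, 3.0 kcal/mol, and that on the substituted carbon at carbon path, 3.5 kcal/mol, are about the same.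

In both transition states the reacting atoms form a ring of five atoms, and in both the ester carbonyl group is s-cis to the reacting C7-C4 double bond. The next question concerns the two forming bonds at each of these saddle points, and the bond orders are of Wiberg's kind, in the IAO basis, at B3LYP-D3(BJ)/def2-SVP. Take the pairing of C2 with C7 and N9 with C4: C2-C7 has covered 23% of the way to its product bond order at the transition state of the substituted carbon at carbon path, and N9-C4 has covered 28% of the way to its product bond order. Now take the pairing of C2 with C4 and N9 with C7: C2-C4 has covered 28% of the way to its product bond order at the transition state of the substituted carbon at nitrogen path, and N9-C7 has covered 18% of the way to its product bond order.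

Side by side, the barrier in electronic energy above the separated molecules at ωB97M-V/def2-TZVP//B3LYP-D3(BJ)/def2-SVP in the gas phase of the substituted carbon at carbon path and that of the substituted carbon at nitrogen path lie 0.5 kcal/mol apart, which counts as about the same. The substituted carbon at nitrogen path and the substituted carbon at carbon path lie too close to name a winner.

What remains is how the two saddle points compare. For the extent of bond formation, the mean share of their change in bond order that the two forming bonds have made at the transition state of the substituted carbon at nitrogen path, 23%, and that at the transition state of the substituted carbon at carbon path, 25%, are about the same. For the balance between the two new bonds, the synchronicity at the transition state of the substituted carbon at nitrogen path, 0.78, is smaller than that at the transition state of the substituted carbon at carbon path, 0.90. The transition state is early in both paths.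

Now the products themselves. Both carry the ester group on C7 in the ring. In `COC(=O)[C@H:7]1[CH:2]=[N:1][NH:9][CH2:4]1` the ring neighbours of C7 are C2 and C4, and in `COC(=O)[C@H:7]1[CH2:4][CH:2]=[N:1][NH:9]1` they are N9 and C4. Between these two rings, the reaction energy in electronic energy between the separate, relaxed molecules of the two sides at ωB97M-V/def2-TZVP//B3LYP-D3(BJ)/def2-SVP in the gas phase on the substituted carbon at nitrogen path, -67.8 kcal/mol, is lower than that on the substituted carbon at carbon path, -66.2 kcal/mol.

For the same two transition states, the barrier in electronic energy above the separated molecules at B3LYP-D3(BJ)/def2-SVP in the gas phase on the substituted carbon at nitrogen path, -0.3 kcal/mol, and that on the substituted carbon at carbon path, 0.5 kcal/mol, are about the same.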